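`FC(F)[C@@:6]12O[C@@H:2]([CH:3]=[CH:1]1)[C:4](C(F)(F)F)=[C:5]2C(F)(F)F>>FC(F)[c:6]1o[cH:2][c:4](C(F)(F)F)[c:5]1C(F)(F)F.[CH:1]#[CH:3]`

`N#Cc1cccc([C@:6]23O[C@H:2]([CH:3]=[CH:1]2)[C:4](C(F)(F)F)=[C:5]3C(F)(F)F)c1>>N#Cc1cccc(-[c:6]2o[cH:2][c:4](C(F)(F)F)[c:5]2C(F)(F)F)c1.[CH:1]#[CH:3]`

One class holds both reactions shown: taken from left to right as drawn, either one is a retro-Diels-Alder loss of an alkyne from a 7-oxanorbornadiene to a furan.

The difluoromethyl member and the 3-cyanophenyl member differ in a single group, the substituent on C6: a difluoromethyl group in the one, a 3-cyanophenyl group in the other. On the left-hand side of each reaction stands one bicyclic molecule, in which the oxygen bridges C6 and C2, and C6 and C2 are also joined by two carbon paths: through C1 and C3, and through C5 and C4. On the right-hand side stand two molecules: a furan, whose five-membered ring holds C6, C5, C4, C2 and the oxygen, and the alkyne made up of C1 and C3, each carrying one hydrogen. In both reactions C6-C1 breaks and C2-C3 breaks. No new bond joins a pair of atoms that was unbonded on the left. Among the bonds that remain, C3-C1 rises to a triple bond, C6-C5 rises to a double bond, C4-C2 rises to a double bond, and C5-C4 drops to a single bond. The varied group is attached directly to C6, an atom that loses its bond to C1, and it stays attached there on the right-hand side, where C6 is the furan carbon next to the oxygen. In the 3-cyanophenyl member a ring carbon of the phenyl group makes that attachment, and the cyano group stands further off, at the meta position of that phenyl ring.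

Right-hand side less left-hand side, taken between the separate, relaxed molecules of the two sides: that is either member's reaction energy; the structures of reactants and products were optimised once, in the gas phase, and both media use them; lower means more negative or less positive, and a lower member is named only where the two differ by more than 1.0 kcal/mol; the four reaction energies are electronic energies, computed at B3LYP-D3(BJ)/def2-SVP.

The reaction energies in the gas phase are 18.1 kcal/mol (the difluoromethyl member) and 12.5 kcal/mol (the 3-cyanophenyl member): a difference of 5.6 kcal/mol, and the 3-cyanophenyl member lies lower.

In a conductor-like polarizable continuum model of toluene the reaction energy of the difluoromethyl member is 16.8 kcal/mol and that of the 3-cyanophenyl member 11.6 kcal/mol; the difference comes to 5.2 kcal/mol, and the lower value belongs to the 3-cyanophenyl member.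

On paper, the 3-cyanophenyl member's reaction forwards and the difluoromethyl member's backwards add up to an exchange, whose energy is the 3-cyanophenyl member's reaction energy less the difluoromethyl member's.

From the gas phase to the conductor-like model of toluene, -1.3 kcal/mol is the shift of the difluoromethyl member's reaction energy and -0.9 kcal/mol that of the 3-cyanophenyl member's; that takes the difference from -5.6 kcal/mol to -5.2 kcal/mol: a change of 0.4 kcal/mol.

From 157 reactions of this class 202 pairs were formed and counted: a pair's difference changes by a median of 0.2 kcal/mol, against 0.6 kcal/mol for a reaction energy alone, both as sizes; in eight pairs out of ten the change is 0.4 kcal/mol or less; of 108 pairs with a lower member in the gas phase, that member is still the lower in the conductor-like model of toluene in 101, the other one in none, and the call is too close in 7; this pair is one of the pairs counted for the class.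

If a pair is a new one of this class, the difference in the gas phase serves as the estimate in the conductor-like model of toluene, to within 0.4 kcal/mol eight times out of ten; the lower member stays the lower in 101 of 108 pairs that can be ranked; single reaction energies are shifted at least twice as much, 0.6 kcal/mol against 0.2 kcal/mol in the median; the accuracy of the continuum model is not what these counts test.

In this pair the difference changes by 0.4 kcal/mol, within the rule's 0.4 kcal/mol; in the gas phase as in the conductor-like model of toluene, the lower reaction energy belongs to the 3-cyanophenyl member.

How often such an estimate holds was counted on some computed cases of the class; for further cases it may hold less often.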